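`C[C@@:8]12[C@H](C(=O)C(F)(F)F)C[C@@H:2]([N:7]=[N:3]1)[N:9]=[N:1]2>>C[C:8]1=[N:3][N:7]=[CH:2]C[C@H]1C(=O)C(F)(F)F.[N:9]#[N:1]`

`C[C@@:8]12CC[C@@H:2]([N:7]=[N:3]1)[N:9]=[N:1]2>>C[C:8]1=[N:3][N:7]=[CH:2]CC1.[N:9]#[N:1]`

The two reactions shown share their class: either one, taken from left to right as drawn, is a retro-Diels-Alder loss of dinitrogen from the bridged adduct of an azine and an alkene or allene.

The single change between the two structures is one substituent on a ring carbon: the trifluoroacetyl member carries a trifluoroacetyl group there, and the hydrogen member carries a hydrogen atom in its place. On the left-hand side of each reaction stands one bridged bicyclic molecule with C8 and C2 as its bridgehead atoms. Three bridges of two atoms each join these bridgeheads: N3 and N7, N1 and N9, and a pair of carbon atoms. On the right-hand side stand two molecules. One is a six-membered ring of C8, N3, N7, C2 and two further carbon atoms; the other is dinitrogen, made of N1 and N9. In both members, C8-N1 and N9-C2 are gone. C8-N3 rises to a double bond, and C2-N7 rises to a double bond. N7-N3 drops to a single bond. N1-N9, drawn double on the left-hand side, is drawn triple on the right-hand side. The ring carbon that bears the changed group is bonded directly to C8 on each side, which places the group next to an atom whose bonds change. A methylene carbon stands between that ring carbon and C2, and the group lies further off from C2.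

Lower means more negative or less positive, and a lower member is named only where the two differ by more than 1.0 kcal/mol; neither the kind of energy nor the level changes: each number is an electronic reaction energy at B3LYP-D3(BJ)/def2-SVP; the structures of reactants and products were optimised once, in the gas phase, and both media use them; both reaction energies are defined alike: the difference between the separate, relaxed molecules of the two sides, with the left-hand side subtracted.

In the gas phase the trifluoroacetyl member shows a reaction energy of -34.8 kcal/mol, the hydrogen member one of -32.3 kcal/mol; the trifluoroacetyl member's reaction energy is the lower of the two, by 2.5 kcal/mol.

The trifluoroacetyl member's reaction energy in a conductor-like polarizable continuum model of toluene amounts to -34.9 kcal/mol, the hydrogen member's to -32.4 kcal/mol, so that the trifluoroacetyl member lies 2.5 kcal/mol lower.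

The difference, the hydrogen member's reaction energy less the trifluoroacetyl member's, is itself a reaction energy: that of a formal exchange, the hydrogen member's reaction run forwards and the trifluoroacetyl member's run backwards.

Putting the conductor-like model of toluene in place of the gas phase shifts the trifluoroacetyl member's reaction energy by -0.1 kcal/mol and the hydrogen member's by -0.1 kcal/mol: the difference stays at +2.5 kcal/mol, the same to the tenth.

In this class, where 416 pairs of 385 reactions are counted, 0.2 kcal/mol is the median size of a difference's change, 1.3 kcal/mol that of a reaction energy's shift; in eight pairs out of ten the change is 0.4 kcal/mol or less; a lower member is named in the gas phase in 191 pairs; in the conductor-like model of toluene that member stays lower in 179, gives way in none, and the call is too close in 12; the pairs counted for the class include this pair.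

If a further pair from the class is to be judged, the difference in the conductor-like model of toluene can be put equal to the one in the gas phase, a rule that is off by 0.4 kcal/mol or less eight times out of ten; the lower member stays the lower in 179 of 191 pairs that can be ranked; single reaction energies are shifted at least twice as much, 1.3 kcal/mol against 0.2 kcal/mol in the median; the counts compare one setting with the other and give no verdict on the continuum model.

The rule holds exactly here: the difference is the same to the tenth at both settings; the ranking is the same both times: the trifluoroacetyl member lies lower in the gas phase and in the conductor-like model of toluene.

How often such an estimate holds was counted on some computed cases of the class; for further cases it may hold less often.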